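The forecaster pictured a cage at first sight. I write the step out: `C[C@:9]12[C@@H](C(F)(F)F)[C@H](C=O)[C@H:7]([N:1]=[N:8]1)[N:5]=[N:6]2>>C[C:9]1=[N:8][N:1]=[CH:7][C@@H](C=O)[C@@H]1C(F)(F)F.[N:5]#[N:6]`. The step drawn here, read from left to right, is a retro-Diels-Alder loss of dinitrogen from the bicyclic adduct of an azine and an alkene.

I read the labels. C9 bears a methyl group and C7 bears a hydrogen. Three bridges join these two carbons. N5 and N6 make one bridge, N1 and N8 make the second, and two carbons make the third. One of those two carbons carries the trifluoromethyl group and the other carries the formyl group. Now I commit to the bond changes. C9-N6 breaks. N5-C7 breaks. N5 and N6 leave as dinitrogen. C9-N8 rises to a double bond. C7-N1 rises to a double bond. N1-N8 drops to a single bond.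

Now I follow the forecaster. It reasoned that the new nitrogen-nitrogen triple bond would drive the step strongly. The forecaster concluded that the transition state should come early. The forecaster expected the system to commit at an early stage of the stretch. The forecaster thought the two bridgeheads were unequal. It reasoned that C9, with its methyl group, had the bond that would loosen more readily. It expected C9-N6 to come out longer than N5-C7. It argued that nitrogen loss should be easy when the product kept its unsaturation. Then the forecaster guessed a barrier, an early saddle point and a length for each breaking bond.

Now the calculation. I take the bonds one at a time, and I begin at C9. The calculation starts this bond at a C9-N6 distance of 1.49 Å at the reactant end of the path and carries it to a C9-N6 distance of 1.83 Å at the transition state. The forecast of 2.15 Å for C9-N6 was 0.32 Å too long.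

I move to C7. The computed path has an N5-C7 distance of 1.47 Å at the reactant end of the path and then an N5-C7 distance of 1.79 Å at the transition state. The forecast of 2.05 Å for N5-C7 was 0.26 Å too long. N5-C7 at the transition state, 1.79 Å, is shorter than C9-N6, 1.83 Å.

The lengths are settled, so I turn to bond orders. Bond orders are Wiberg bond orders in the IAO basis and charges are IAO charges, at B3LYP-D3(BJ)/def2-SVP. The two breaking bonds stand at C9-N6 with a bond order of 0.55 at the transition state and N5-C7 with a bond order of 0.59. In the ring I find C9-N8 with a bond order of 1.24, C7-N1 with a bond order of 1.26 and N1-N8 with a bond order of 1.56. The leaving pair of nitrogens has N6-N5 with a bond order of 2.34.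

How far have the breaking bonds come? C9-N6 has covered 43% of the way to its product bond order, and N5-C7 has covered 40% of the way to its product bond order. The two breaking bonds have made 41% of their change in bond order on average. The blind forecast that the transition state would be early does not hold: the saddle point is central. At the transition state, C9-N6 and N5-C7 are about equally far along. I note a synchronicity of 0.97 at the transition state. Along the path C9-N6 and N5-C7 change together, and along the path the bonds change in one stage.

I check the charges on one breaking bond next, each atom at both points. C9 has a charge of 0.15 e on C9 at the reactant end of the path and then a charge of 0.17 e on C9 at the transition state. N6 has a charge of -0.10 e on N6 at the reactant end of the path and then a charge of -0.05 e on N6 at the transition state.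

The energy is what remains. Unless something else is named, an energy here is an electronic energy at ωB97X-D/def2-TZVP on geometries from B3LYP-D3(BJ)/def2-SVP in the gas phase, and a barrier is counted from the minimum at the reactant end of the path. For the whole step I write down a reaction energy in electronic energy between the minima at the two ends of the path at ωB97X-D/def2-TZVP//B3LYP-D3(BJ)/def2-SVP in the gas phase that comes to -36.5 kcal/mol. The climb comes out as a 12.6 kcal/mol barrier in electronic energy above the minimum at the reactant end of the path at ωB97X-D/def2-TZVP//B3LYP-D3(BJ)/def2-SVP in the gas phase. The blind forecast of 25.0 kcal/mol for the barrier in electronic energy above the minimum at the reactant end of the path at ωB97X-D/def2-TZVP//B3LYP-D3(BJ)/def2-SVP in the gas phase was 12.4 kcal/mol too high.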